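What barrier and reaction energy does each of three levels of theory give for the step that joins the azide and the alkyne below?

The azide `C[N:1]=[N+:8]=[N-:5]` carries a methyl group on N1, with N8 in the middle of the nitrogen chain and N5 at its open end. The alkyne `O=[N+]([O-])c1cccc(C[C:6]#[CH:2])c1` has a hydrogen on C2 and a methylene link on C6. That link leads to a benzene ring with a nitro group meta to it, and no bond drawn at the nitro group changes. The product side is `C[n:1]1[n:8][n:5][cH:2][c:6]1Cc1cccc([N+](=O)[O-])c1`. Here N1-C6 and N5-C2 are new bonds, so two bonds form and a five-membered ring closes. The methyl group on N1 and the methylene link on C6 end up on neighbouring ring atoms, and C2 keeps its hydrogen.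

The step drawn here, read from left to right, is a 1,3-dipolar cycloaddition of an azide to an alkyne.

The saddle point and the minima on both sides were optimised at B3LYP-D3(BJ)/def2-SVP, and each other level is a single point on those structures. At the saddle point, the reacting atoms N1, N8, N5, C2 and C6 form a ring of five atoms. How high is the barrier at the level of the optimisation? What do the two other levels give, and how far does each stand from that first value?

The level is B3LYP-D3(BJ)/def2-SVP in the gas phase, the energies are given in electronic energy and a barrier is counted from the separated molecules, unless something else is named.

For the optimised saddle point, the calculation gives a barrier of 12.1 kcal/mol above the separated molecules, in electronic energy at B3LYP-D3(BJ)/def2-SVP in the gas phase. Across the whole step there is a reaction energy that comes to -76.3 kcal/mol between the separate, relaxed molecules of the two sides, in electronic energy at B3LYP-D3(BJ)/def2-SVP in the gas phase.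

The first single point brings a barrier of 15.5 kcal/mol above the separated molecules, in electronic energy at PBE0-D3(BJ)/def2-TZVP//B3LYP-D3(BJ)/def2-SVP in the gas phase. Beside it stands a reaction energy that comes to -79.2 kcal/mol between the separate, relaxed molecules of the two sides, in electronic energy at PBE0-D3(BJ)/def2-TZVP//B3LYP-D3(BJ)/def2-SVP in the gas phase. Set against B3LYP-D3(BJ)/def2-SVP, PBE0-D3(BJ)/def2-TZVP//B3LYP-D3(BJ)/def2-SVP raises the barrier, counted from the separated molecules, by 3.4 kcal/mol; both barriers are in electronic energy in the gas phase.

The second single point brings a barrier of 20.2 kcal/mol above the separated molecules, in electronic energy at ωB97X-D/def2-TZVP//B3LYP-D3(BJ)/def2-SVP in the gas phase. Beside it stands a reaction energy that comes to -75.5 kcal/mol between the separate, relaxed molecules of the two sides, in electronic energy at ωB97X-D/def2-TZVP//B3LYP-D3(BJ)/def2-SVP in the gas phase. Set against B3LYP-D3(BJ)/def2-SVP, ωB97X-D/def2-TZVP//B3LYP-D3(BJ)/def2-SVP raises the barrier, counted from the separated molecules, by 8.1 kcal/mol; both barriers are in electronic energy in the gas phase.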